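Start with what the drawing shows and ask nothing of it yet. In `CC(C)(C)[S:4][O:1][CH2:2][C:3]#[C:8]C(F)(F)F` a tert-butyl group sits on S4, the methylene C2 lies between O1 and C3, and a trifluoromethyl group sits on C8, the alkyne carbon bonded to C3. The other member, `CC(C)(C)[S:4][O:1][CH2:2][C:3]#[C:8]C1OCCO1`, has a 1,3-dioxolan-2-yl group on that same carbon. The drawn step for the first is `CC(C)(C)[S:4][O:1][CH2:2][C:3]#[C:8]C(F)(F)F>>CC(C)(C)[S@@:4](=[O:1])[C:8](C(F)(F)F)=[C:3]=[CH2:2]`. C8-S4 forms and C2-O1 breaks, and the reacting atoms form a ring of five atoms at the transition state. The changed group stands on an atom that gains a bond.

What would one expect from the structures alone? The forecaster reasoned that a group on C8 pulling electron density out of the triple bond would make C8 more receptive to the incoming sulfur. The forecaster judged that the trifluoromethyl group would pull strongly through its three fluorines. It expected the 1,3-dioxolan-2-yl group to pull more weakly and, mistakenly, to donate somewhat from its oxygens into the alkyne; in fact a saturated carbon keeps those oxygens out of conjugation with the triple bond. The forecaster expected the trifluoromethyl member to have the lower barrier. The forecaster reasoned that a moderately polar pericyclic transition state would damp the effect, and it guessed a gap to match.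

The setting, unless another is named: electronic energy, ωB97M-V/def2-TZVP//B3LYP-D3(BJ)/def2-SVP, the gas phase, with a barrier measured from the reactant at its lowest located minimum. On the direction of the effect: the blind forecast that the trifluoromethyl member would have the lower barrier holds: the barrier in electronic energy above the reactant at its lowest located minimum at ωB97M-V/def2-TZVP//B3LYP-D3(BJ)/def2-SVP in the gas phase for the 1,3-dioxolan-2-yl member, 17.6 kcal/mol, is higher than that for the trifluoromethyl member, 13.3 kcal/mol. The blind forecast of 2.0 kcal/mol for the gap by which the trifluoromethyl member would lie below the other, both barriers taken in electronic energy above the reactant at its lowest located minimum at ωB97M-V/def2-TZVP//B3LYP-D3(BJ)/def2-SVP in the gas phase, came out 2.3 kcal/mol too small. Told from one member to the other, the barrier in electronic energy above the reactant at its lowest located minimum at ωB97M-V/def2-TZVP//B3LYP-D3(BJ)/def2-SVP in the gas phase of the 1,3-dioxolan-2-yl member lies 4.3 kcal/mol above that of the trifluoromethyl member.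

What has to be known next is what stands at each transition state. By bond order is meant the Wiberg bond order in the IAO basis, by charge the IAO charge, at B3LYP-D3(BJ)/def2-SVP. How far has the new bond come at the changed carbon? The share of its change in bond order that C8-S4 has made at the transition state of the trifluoromethyl member, 83%, is larger than that at the transition state of the 1,3-dioxolan-2-yl member, 68%. Does the breaking bond answer to the change? The two members are about the same in the share of its change in bond order that C2-O1 has made, the charge on C2 and the charge on O1, all at the transition state. Within each member, how do the two bonds stand against each other? C8-S4 is further along than C2-O1 at the transition state of the trifluoromethyl member, and C8-S4 is further along than C2-O1 at the transition state of the 1,3-dioxolan-2-yl member.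

Where does each step end? The reaction energy in electronic energy between the reactant and the product, each at its lowest located minimum at ωB97M-V/def2-TZVP//B3LYP-D3(BJ)/def2-SVP in the gas phase for the 1,3-dioxolan-2-yl member, -5.3 kcal/mol, is higher than that for the trifluoromethyl member, -6.6 kcal/mol. How far do the barriers hang on the level? The barrier in electronic energy above the reactant at its lowest located minimum at B3LYP-D3(BJ)/def2-SVP in the gas phase for the trifluoromethyl member, 15.4 kcal/mol, is lower than that for the 1,3-dioxolan-2-yl member, 18.4 kcal/mol.

Now the two atoms of the new bond. At C8, the charge on C8 at the transition state of the 1,3-dioxolan-2-yl member, -0.16 e, is more positive than that at the transition state of the trifluoromethyl member, -0.23 e. At S4, the charge on S4 at the transition state of the trifluoromethyl member, 0.79 e, is more positive than that at the transition state of the 1,3-dioxolan-2-yl member, 0.71 e. Does the charge on S4 at the transition state go along with the barrier here?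

In this pair the lower barrier in electronic energy above the reactant at its lowest located minimum at ωB97M-V/def2-TZVP//B3LYP-D3(BJ)/def2-SVP in the gas phase goes with the more positive charge on S4 at the transition state.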